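`C[C@@H:9]1[CH2:8][C:3](c2c(F)c(F)c(F)c(F)c2F)=[N:7]1`

C3 bears the pentafluorophenyl group and is doubly bonded to the ring nitrogen N7. N7 carries no hydrogen and no substituent, and its only neighbours are C3 and C9. C9 bears a methyl group and one hydrogen and is the one stereocentre of the molecule. C8, a methylene carbon, links C9 to C3. The ring holds four atoms, one nitrogen and three carbons. The reaction as drawn is `C[C@@H:9]1[CH2:8][C:3](c2c(F)c(F)c(F)c(F)c2F)=[N:7]1>>C/[CH:9]=[N:7]\[C:3](c1c(F)c(F)c(F)c(F)c1F)=[CH2:8]`.

Read atom by atom, the two sides differ at one connection: C8-C9 breaks, and the four-membered ring is gone. No new connection appears anywhere. The same atoms now form an open chain in the sequence C8, C3, N7, C9. C8-C3 rises to a double bond, and C8 keeps its two hydrogens as the methylene end of the chain. C3-N7 drops to a single bond. N7-C9 rises to a double bond. C9 keeps its methyl group and its hydrogen, but with this double bond it is no longer a stereocentre. The pentafluorophenyl group stays on C3, an inner atom of the chain, and none of its own bonds changes. The count of bonding pairs among these four atoms is five on each side: four connections with one double bond in the ring, three connections with two double bonds in the chain. Every change is therefore a shift of bonding pairs among the same atoms, and reactant and product are isomers. How high is the saddle point that links these two structures?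

Each number in a solvent rests on single points at the gas-phase geometries, in electronic energy at B3LYP-D3(BJ)/def2-SVP, and is set against the gas phase; the barrier is counted from the minimum at the reactant end of the path; up to 0.5 kcal/mol counts as about the same. In the calculation the ring opening has a barrier of 38.8 kcal/mol in the gas phase. The conductor-like model raises the barrier by 0.3 kcal/mol in acetonitrile and raises it by 0.1 kcal/mol in toluene: both count as about the same as in the gas phase. SMD raises the barrier by 1.1 kcal/mol in acetonitrile and raises it by 0.8 kcal/mol in toluene. For acetonitrile SMD leaves the barrier 0.8 kcal/mol above the conductor-like model's, the larger of the two gaps between the models. The charges are IAO charges. The labelled atoms are, as drawn, the ring carbon C3 with the pentafluorophenyl group, the ring nitrogen N7, the methylene carbon C8 and the methyl-bearing carbon C9, and at them C8-C9 breaks, C8-C3 rises to a double bond, N7-C9 rises to a double bond and C3-N7 drops to a single bond. At the transition state the labelled atoms bear about as much charge, signs aside, as at the reactant end of the path. Take 100 steps computed alike whose labelled atoms bear about as much charge, signs aside, at the transition state: acetonitrile in the conductor-like model lowers the barrier in 48 of them, leaves it about the same in 35 and raises it in 17; this step is among the 35 with about the same barrier; in SMD acetonitrile raises this step's barrier.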